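The forecaster could see the drawing of the reaction and the list of bonds that change, and that was all. It could see no energy, no length at the transition state and no figure for how far any bond had come. The reaction as drawn is `C=[CH:9][C:2](C)(C)[CH:5](O)[OH:3]>>C[C:2](C)=[CH:5]O.C=[CH:9][OH:3]`.

Reading the left side as a chemist would, C2 is a carbon with four carbon neighbours: two methyl groups, the vinyl carbon C9 and C5. C5 carries two hydroxyl groups, and the oxygen of one of them is O3. The right side holds two small molecules, each with a hydroxyl group on a carbon-carbon double bond. To get there, O3 has to move from C5 over to C9. The new bond C9-O3 forms, C2-C9 breaks, C5-O3 breaks, and C2-C5 rises to a double bond. The reacting atoms C2, C5, O3 and C9 make a ring of four atoms at the transition state.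

The forecaster reasoned that a four-membered cyclic path of this kind would be orbitally disfavoured. It expected the second hydroxyl group on C5 to stabilise positive character there as C5-O3 stretched. The forecaster pictured the electrons of C2-C9 flowing into the new bond between C2 and C5. It judged that the two methyl groups on C2 would favour cleavage of C2-C9. So the forecaster expected a barrier under that of a bare hydrocarbon shift. At the transition state C2-C9 should be stretched a good deal but still be there, and C9-O3 should be long but clearly forming. The forecaster reasoned that bond making and bond breaking would be comparably advanced, and it concluded that the transition state would lie near the middle of the path.

Now to the calculation, and to the height of the step. For everything that comes next, energies are given in electronic energy at ωB97M-V/def2-TZVP//B3LYP-D3(BJ)/def2-SVP in the gas phase, unless something else is named, and a barrier is counted from the minimum at the reactant end of the path. The calculation gives a barrier in electronic energy above the minimum at the reactant end of the path at ωB97M-V/def2-TZVP//B3LYP-D3(BJ)/def2-SVP in the gas phase that comes to 87.7 kcal/mol. The blind forecast of 50.0 kcal/mol for the barrier in electronic energy above the minimum at the reactant end of the path at ωB97M-V/def2-TZVP//B3LYP-D3(BJ)/def2-SVP in the gas phase lies 37.7 kcal/mol under the calculated value. For the whole step there is also a reaction energy in electronic energy between the minima at the two ends of the path at ωB97M-V/def2-TZVP//B3LYP-D3(BJ)/def2-SVP in the gas phase that comes to 25.4 kcal/mol.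

Next come the bonds themselves, starting from the carbon-carbon bond that must break. The optimised structures have C2-C9 at 1.52 Å at the reactant end of the path and C2-C9 at 1.64 Å at the transition state. The forecast of 2.05 Å for C2-C9 is 0.41 Å longer than the calculated value. On the new carbon-oxygen bond the computed path has C9-O3 at 1.35 Å at the product end of the path and C9-O3 at 1.58 Å at the transition state. The forecast of 1.95 Å for C9-O3 is 0.37 Å longer than the calculated value. The carbon-oxygen bond that O3 leaves goes with C5-O3 at 1.40 Å at the reactant end of the path and C5-O3 at 1.98 Å at the transition state.

The motion across the top of the climb comes as a single imaginary frequency of 565i cm-1. Of the stretching of the three forming and breaking bonds in the imaginary mode, C5-O3 makes up 48%. Of the stretching of the three forming and breaking bonds in the imaginary mode, C9-O3 makes up 43%. Of the stretching of the three forming and breaking bonds in the imaginary mode, C2-C9 makes up 9%.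

That leaves the question of how far each bond has travelled. For this, the bond orders are of Wiberg's kind, in the IAO basis and the charges are IAO charges, at B3LYP-D3(BJ)/def2-SVP. The structure at the top carries C9-O3 with a bond order of 0.69 at the transition state and C2-C9 with a bond order of 0.81. Beside them stand C5-O3 with a bond order of 0.36 and C2-C5 with a bond order of 1.05. For the new carbon-oxygen bond, C9-O3 has covered 63% of the way to its product bond order. For the bond between the carbons, C2-C9 has covered 19% of the way to its product bond order. The oxygen's old bond gives the third figure: C5-O3 has covered 63% of the way to its product bond order. Against the guess that bond making and bond breaking would be comparably advanced, C2-C9 has come less far than C9-O3, though C5-O3 keeps pace with the new bond. Along the path C2-C9 lags behind C9-O3, and along the path the bonds change in one stage. On average the three forming and breaking bonds stand at 48% of their change in bond order at the transition state. The blind forecast that the transition state would be central holds: the saddle point is central.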